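`[CH:4]#[N+:3][O-:8].C[C:1](c1ncco1)=[O:6]>>C[C@:1]1(c2ncco2)[O:8][N:3]=[CH:4][O:6]1`

`C[C:4]#[N+:3][O-:8].C[C:1](c1ncco1)=[O:6]>>C[C:4]1=[N:3][O:8][C@@:1](C)(c2ncco2)[O:6]1`

Read from left to right, both reactions drawn here are of one class: each is a 1,3-dipolar cycloaddition of a nitrile oxide to a carbonyl group.

The ketone is the same in the hydrogen member and the methyl member. Its carbonyl carbon C1 carries the carbonyl oxygen O6, a methyl group and a five-membered oxazole ring, joined through the ring carbon that lies between the ring nitrogen and the ring oxygen. This ring takes no part in the bond changes as drawn. The other partner is a nitrile oxide, a three-atom chain of C4, N3 and O8, with a triple bond from C4 to N3, a positive charge on N3 and a negative charge on O8. In both reactions two new bonds form: C4-O6 closes one side of a ring, and O8-C1 closes the other. No bond is drawn as breaking. O6-C1 drops to a single bond, and C4-N3 goes from triple to double. The one change between the two reactions is the group on C4: the hydrogen member has a hydrogen atom there, and the methyl member has a methyl group. That group sits directly on a reacting atom, the carbon that takes on the new bond to O6. Each product is a five-membered ring of C1, O8, N3, C4 and O6, with a double bond from N3 to C4. C1 bears the methyl group and the oxazole ring, and C4 keeps the hydrogen atom in the hydrogen member's product and the methyl group in the methyl member's product.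

The barriers are told at B3LYP-D3(BJ)/def2-SVP, in the gas phase, all of them; each structure is optimised at B3LYP-D3(BJ)/def2-SVP, and the harmonic frequencies are computed on it at the same level; either member's barrier starts from the separated molecules; which barrier is the lower is said only for gaps over 1.0 kcal/mol; to get the zero-point-corrected energy, the harmonic vibrations' zero-point energy is added to the electronic energy.

In electronic energy, the hydrogen member has a barrier of 12.6 kcal/mol and the methyl member one of 8.8 kcal/mol; between the two lies a gap of 3.8 kcal/mol, the methyl member being the lower.

In the zero-point-corrected energy the calculation gives 13.9 kcal/mol for the hydrogen member and 9.6 kcal/mol for the methyl member: the two lie 4.3 kcal/mol apart, and the methyl member has the lower barrier.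

From electronic energy to the zero-point-corrected energy the hydrogen member's barrier moves by +1.3 kcal/mol and the methyl member's by +0.8 kcal/mol; the methyl member's barrier less the hydrogen member's makes a gap of -3.8 kcal/mol before the change and of -4.3 kcal/mol after, a move of 0.5 kcal/mol.

With 38 pairs of 39 reactions of this class counted, a barrier's move has a median size of 1.3 kcal/mol, a gap's move one of 0.6 kcal/mol, and eight of ten gaps move by no more than 0.8 kcal/mol; where the gap is called in electronic energy, in 33 pairs, the order holds in the zero-point-corrected energy in 33, turns in none and is too close to call in none; this pair is one of those counted.

When a further pair of the class is taken up, the gap in electronic energy carries over to the zero-point-corrected energy as it is, within 0.8 kcal/mol in eight cases of ten; the barriers themselves move at least twice as far: 1.3 kcal/mol in the median against 0.6 kcal/mol; none of these numbers says how accurate the harmonic treatment is.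

For this pair the gap's move is 0.5 kcal/mol: within the 0.8 kcal/mol of eight in ten; the order of the two holds, with the methyl member the lower in electronic energy as in the zero-point-corrected energy.

How often such an estimate holds was counted on some computed cases of the class; for further cases it may hold less often.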